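What is the barrier of the step `COC(OC)[S@:5](=O)[O:4][CH2:7][CH:8]=[C:1](C)C>>COC(OC)[S:5](=O)(=[O:4])[C:1](C)(C)[CH:8]=[CH2:7]`, and which numbers can be quoted for its one saddle point?

The new bond is C1-S5, and the bond that breaks is C7-O4. C8-C7 rises to a double bond, C1-C8 drops to a single bond, and O4-S5 rises to a double bond. S5 keeps its dimethoxymethyl group throughout, and C1 keeps its two methyl groups. At the transition state, the reacting atoms S5, O4, C7, C8 and C1 form a ring of five atoms.

The step drawn here, read from left to right, is a [2,3] rearrangement of an allyl sulfinate to an allyl sulfone.

Three questions are open. How high does the saddle point stand above the reactant in bare electronic energy? What becomes of that height as each further term of the energy comes in? Does the choice of standard state move the free energy?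

Unless the sentence names something else, read every energy as electronic energy at ωB97M-V/def2-TZVP on geometries from B3LYP-D3(BJ)/def2-SVP in the gas phase and every barrier as measured from the reactant at its lowest located minimum.

For the bare electronic energy, the calculation finds a barrier that comes to 32.0 kcal/mol in electronic energy above the reactant at its lowest located minimum at ωB97M-V/def2-TZVP//B3LYP-D3(BJ)/def2-SVP in the gas phase. With zero-point energy included, the step has a barrier that comes to 30.4 kcal/mol in electronic energy with zero-point energy above the reactant at its lowest located minimum at ωB97M-V/def2-TZVP//B3LYP-D3(BJ)/def2-SVP in the gas phase. Counted as a shift, going from electronic energy to electronic energy with zero-point energy at B3LYP-D3(BJ)/def2-SVP in the gas phase lowers the barrier, counted from the reactant at its lowest located minimum, by 1.6 kcal/mol.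

Enthalpy is the next kind of energy, and here the step has a barrier that comes to 30.1 kcal/mol in enthalpy above the reactant at its lowest located minimum at ωB97M-V/def2-TZVP//B3LYP-D3(BJ)/def2-SVP in the gas phase. As a shift, going from electronic energy to enthalpy at B3LYP-D3(BJ)/def2-SVP in the gas phase lowers the barrier, counted from the reactant at its lowest located minimum, by 1.9 kcal/mol.

Free energy comes next, and with every mode harmonic the step has a barrier that comes to 31.6 kcal/mol in free energy (harmonic, 1 atm) above the reactant at its lowest located minimum at ωB97M-V/def2-TZVP//B3LYP-D3(BJ)/def2-SVP in the gas phase. Seen as a shift, going from electronic energy to free energy (harmonic, 1 atm) at B3LYP-D3(BJ)/def2-SVP in the gas phase moves the barrier, counted from the reactant at its lowest located minimum, by 0.4 kcal/mol: the two values count as about the same. Treating the low modes after Grimme gives a barrier that comes to 31.0 kcal/mol in free energy (low modes after Grimme, 1 atm) above the reactant at its lowest located minimum at ωB97M-V/def2-TZVP//B3LYP-D3(BJ)/def2-SVP in the gas phase.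

The standard state of a dissolved species is the fixed reference concentration at which its free energy is quoted.

On that reference, the harmonic treatment gives a barrier that comes to 31.6 kcal/mol in free energy (harmonic, 1 M) above the reactant at its lowest located minimum at ωB97M-V/def2-TZVP//B3LYP-D3(BJ)/def2-SVP in the gas phase. Expressed as a shift, going from electronic energy to free energy (harmonic, 1 M) at B3LYP-D3(BJ)/def2-SVP in the gas phase moves the barrier, counted from the reactant at its lowest located minimum, by 0.4 kcal/mol: the two values count as about the same. The treatment of the low modes after Grimme, on the same reference, gives a barrier that comes to 31.0 kcal/mol in free energy (low modes after Grimme, 1 M) above the reactant at its lowest located minimum at ωB97M-V/def2-TZVP//B3LYP-D3(BJ)/def2-SVP in the gas phase.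

The path ends at `C=CC(C)(C)S(=O)(=O)C(OC)OC`. The step has a reaction energy that comes to 3.4 kcal/mol in electronic energy between the minima at the two ends of the path at B3LYP-D3(BJ)/def2-SVP in the gas phase. It also has a reaction energy that comes to -9.3 kcal/mol in electronic energy between the minima at the two ends of the path at ωB97M-V/def2-TZVP//B3LYP-D3(BJ)/def2-SVP in the gas phase.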